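Look at what sits on the reacting atoms in this reaction: `CCC[N-:1]/[N+:7](C)=[N:6]/C.[CH:5]#[CH:3]>>CCC[N:1]1[N:7](C)[N:6](C)[CH:5]=[CH:3]1`. As drawn, from left to right, this step is a 1,3-dipolar cycloaddition of an azimine to an alkyne. Take the azimine `CCC[N-:1]/[N+:7](C)=[N:6]/C` from its left end. N1 carries a propyl group and the formal negative charge. N7, the central nitrogen, carries a methyl group and the formal positive charge; it is joined to N1 by a single bond and to N6 by a double bond. N6 carries a methyl group of its own. And the alkyne `[CH:5]#[CH:3]`? Its carbons C5 and C3 are joined by a triple bond, and each carries one hydrogen and no other group. Which bonds must form? Two: N6-C5 and N1-C3, one at each end of the azimine, each to a different carbon of the alkyne. N6-N7 drops to a single bond. The product `CCC[N:1]1[CH:3]=[CH:5][N:6](C)[N:7]1C` is a neutral five-membered ring of N1, N7, N6, C5 and C3, with a double bond between C5 and C3. No structure was relaxed in a solvent model: each such model acts on the gas-phase geometries as they are; each barrier stands above the separated molecules; every barrier here is an electronic energy at B3LYP-D3(BJ)/def2-SVP. This step has a barrier of 17.4 kcal/mol in a conductor-like polarizable continuum model of acetonitrile and one of 16.2 kcal/mol in the SMD (solvation model based on density) continuum model of acetonitrile; that makes a shift of -1.2 kcal/mol. Among the steps counted for the class, 418 in all, the shift of the barrier has -1.0 kcal/mol as its median and -1.5 kcal/mol to -0.5 kcal/mol as the span of eight in ten; this step belongs to those counted and lies within that span. As for a further step of this class, the class's rule gives that step's barrier in the SMD model of acetonitrile as the one in the conductor-like model of acetonitrile less 1.0 kcal/mol; the margin that goes with the estimate is 0.5 kcal/mol, the farthest that the span runs from its median; the margin is on the shift alone, not on how true either model is. On the present step 17.4 kcal/mol less 1.0 kcal/mol comes out at 16.4 kcal/mol, beside 16.2 kcal/mol computed in the SMD model of acetonitrile; the two lie 0.2 kcal/mol apart, inside the margin; the barrier in the conductor-like model of acetonitrile, left as it is, lies 1.2 kcal/mol from the value computed in the SMD model of acetonitrile.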